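Seeing `C[O:7][CH2:4][C@@H:8](C)C#N` drawn next to its two fragments, the forecaster thought of a carbene insertion run backwards. The drawing says what has to happen. C4 is the methylene carbon next to the methoxy oxygen O7, and C8 is the neighbouring carbon that carries a methyl group and the cyano group. The C4-C8 bond breaks. H4 leaves C4, meaning that C4-H4 breaks, and the C8-H4 bond forms. What remains is `[CH-]=[O+]C`, a two-coordinate carbon attached to oxygen, and `CCC#N`.

The forecaster reasoned that a lone pair on O7 would feed into the empty orbital of the emerging carbene carbon. In the forecaster's view this donation alone should bring such a fragment within reach. It thought that the cyano group would help as well by spreading out negative character on C8 during the shift. The forecaster judged that giving up a carbon-carbon single bond for a stabilised carbene should still cost a great deal of energy. It reasoned that the backward insertion should have only a small barrier of its own, so that the forward barrier should be the reaction energy with a small amount on top. The forecaster concluded that the transition state would be late, with the two carbons already apart and the hydrogen bridging them. For the bridge it pictured a three-centre arrangement in which the old bond to H4 would be stretched but still present, and it expected H4 to sit somewhat closer to C8 than to C4.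

Now to the optimised saddle point, starting with the hydrogen in its three-membered ring of C4, H4 and C8. On the receiving side the structure has C8-H4 at 1.41 Å at the transition state; the forecast of 1.30 Å for C8-H4 is 0.11 Å shorter than the calculated value and counts as a hit. On the side that gives the hydrogen up, the geometry shows C4-H4 at 1.26 Å. The forecast of 1.40 Å for C4-H4 is 0.14 Å longer than the calculated value and counts as a hit. Even so, the guess that H4 would sit closer to C8 does not hold: it sits closer to C4. The two carbons are found with C4-C8 at 2.46 Å, against C4-C8 at 1.54 Å at the reactant end of the path. The motion across the saddle point has a single imaginary frequency of 1150i cm-1, and within it C8-H4 makes up 72% of the stretching of the three forming and breaking bonds in the imaginary mode.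

How far has each bond come? A word on the measures: the bond orders are of Wiberg's kind, in the IAO basis and the charges are IAO charges, at B3LYP-D3(BJ)/def2-SVP. By that count C4-C8 has made 61% of its change in bond order at the transition state, while C8-H4 has made 39% of its change in bond order and C4-H4 has made 39% of its change in bond order. Over the set, the three forming and breaking bonds have made 46% of their change in bond order on average. The bond outside the ring shows a bond order of 1.31 for O7-C4. As for where the saddle point lies along the way, the blind forecast that the transition state would be late does not hold: the saddle point is central.

That leaves the price of the step. The convention comes once: unless something else is named, an energy here is an electronic energy at ωB97M-V/def2-TZVP on geometries from B3LYP-D3(BJ)/def2-SVP in the gas phase, and a barrier is counted from the minimum at the reactant end of the path. Between its two ends the path has a reaction energy in electronic energy between the minima at the two ends of the path at ωB97M-V/def2-TZVP//B3LYP-D3(BJ)/def2-SVP in the gas phase that comes to 65.0 kcal/mol. For the climb itself the calculation gives a barrier in electronic energy above the minimum at the reactant end of the path at ωB97M-V/def2-TZVP//B3LYP-D3(BJ)/def2-SVP in the gas phase that comes to 86.1 kcal/mol. Set against that figure, the blind forecast of 90.0 kcal/mol for the barrier in electronic energy above the minimum at the reactant end of the path at ωB97M-V/def2-TZVP//B3LYP-D3(BJ)/def2-SVP in the gas phase lies 3.9 kcal/mol over the calculated value. At this level the barrier for the backward insertion, counted from the product end of the path, is higher than the small one that the forecaster expected.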